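Which bonds have to be made and broken in `C[C@@H:6]1[N:4]=[N:9][CH2:2][CH:1]=[C:7]1Oc1ccccc1>>C/[CH:6]=[C:7](/Oc1ccccc1)[CH:1]=[CH2:2].[N:4]#[N:9]`? The step drawn here, read from left to right, is a retro-Diels-Alder loss of dinitrogen from a 3,6-dihydropyridazine to a diene. Take the breaking bonds: C6-N4 and C2-N9, the two ring bonds that tie nitrogen to carbon. And what is made between atoms that start apart? Nothing: every other change lies in a bond already drawn. The reactant is a six-membered ring of C6, N4, N9, C2, C1 and C7, with a double bond between N4 and N9 and another between C1 and C7. What do you find at the reacting atoms? C6 is a stereocentre carrying a methyl group and a hydrogen, C2 is a methylene, C1 carries one hydrogen, and C7 carries the phenoxy group through its oxygen. What comes out? Two molecules. N4 and N9 leave as dinitrogen, their bond drawn triple. In the open-chain diene, C7-C1 drops to a single bond. C6-C7 rises to a double bond, and so does C1-C2. Across C6-C7 you see the methyl group and the phenoxy group drawn on opposite sides. The geometries are those optimised in the gas phase, and a solvent model enters by single-point energies on them; the barriers told here are electronic energies, all at B3LYP-D3(BJ)/def2-SVP; each barrier stands above the reactant at its lowest located minimum. From the gas phase to a conductor-like polarizable continuum model of toluene this step's barrier goes from 12.3 kcal/mol to 13.3 kcal/mol: the change of medium shifts the barrier by +1.0 kcal/mol. Among the steps counted for the class, 345 in all, the barrier shifts by a median of +1.0 kcal/mol, in eight of ten steps by +0.5 kcal/mol to +1.2 kcal/mol; this step, itself counted, lies within that span. With a further step of the class in view, to get the barrier in the conductor-like model of toluene, add 1.0 kcal/mol to the one in the gas phase; the margin on that is 0.5 kcal/mol, the span's greatest distance from the median; the margin is as wide as the shift scatters in the class and says nothing of a model's accuracy. For the step at hand, 12.3 kcal/mol plus 1.0 kcal/mol gives 13.3 kcal/mol, the very value computed in the conductor-like model of toluene, to the tenth; with nothing added the gap would be 1.0 kcal/mol.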